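What happens in this step, and how high is its barrier: `C/[N:1]=[C:4](\C(F)(F)F)[O:5][c:3]1ccc(C2CC2)cc1>>C[N:1]([C:4](C(F)(F)F)=[O:5])[c:3]1ccc(C2CC2)cc1`?

Begin with the groups on the reacting atoms. N1 carries a methyl group and stands in a double bond to C4. C4 carries a trifluoromethyl group and, as its third neighbour, O5. O5 is joined on its other side to C3, and C3 is a carbon of a benzene ring. That ring bears a cyclopropyl group para to C3, directly across the ring from it. The ring, the cyclopropyl group, the methyl group and the trifluoromethyl group are drawn alike on both sides of the arrow.

Now look at the right-hand side. N1 still carries its methyl group and has gained C3 as a neighbour, so three groups sit on N1: the methyl group, the aryl ring and C4. C4 still carries the trifluoromethyl group, and O5 now stands on C4 alone, as a carbonyl oxygen.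

Go through the two sides atom by atom. No atom enters and none leaves, so the two structures are isomers. In the left-hand structure the path from C3 to N1 runs through O5 and C4, and it is three bonds long. The aryl ring therefore changes its point of attachment along that chain: it leaves O5 and ends on N1. The four atoms of the chain are the whole scene of the step.

What the drawing cannot give is the energy of the saddle point between these two structures, and that is the calculation's part.

Energies are electronic, at B3LYP-D3(BJ)/def2-SVP; the barrier is counted from the minimum at the reactant end of the path; each number in a solvent rests on single points at the gas-phase geometries and is set against the gas phase; 0.5 kcal/mol or less counts as about the same. For this migration of the aryl ring the calculation comes to a barrier of 44.4 kcal/mol in the gas phase. For acetonitrile, the conductor-like model lowers the barrier by 0.5 kcal/mol; SMD lowers it by 0.8 kcal/mol: the first counts as about the same as in the gas phase. For toluene, the conductor-like model lowers the barrier by 0.2 kcal/mol; SMD lowers it by 0.8 kcal/mol: the first counts as about the same as in the gas phase. In the conductor-like model the barrier comes out about the same in acetonitrile and in toluene: 0.3 kcal/mol apart. Charges are IAO charges. The labelled atoms are N1, the nitrogen bearing the methyl group; C3, the ring carbon; C4, the carbon bearing the trifluoromethyl group; and O5, the oxygen: at them the C3-N1 bond forms, the C3-O5 bond breaks, O5-C4 rises to a double bond and C4-N1 drops to a single bond. At the transition state the labelled atoms bear about as much charge, signs aside, as at the reactant end of the path. Of every 100 steps computed alike whose labelled atoms bear about as much charge, signs aside, at the transition state, acetonitrile in the conductor-like model lowers the barrier in 46, leaves it about the same in 36 and raises it in 18: this step is one of the 36 with about the same barrier; in SMD acetonitrile lowers this step's barrier.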